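A forecaster looking at this step had the two structures, the bonds that change, the level, the medium and the question asked; no number from the calculation reached it. The step as drawn is `CC(=O)[N-:7][N+:5](C)=[CH2:8].C/[CH:9]=[CH:3]\CC#N>>CC(=O)[N:7]1[N:5](C)[CH2:8][C@@H:3](CC#N)[C@H:9]1C`. The step drawn here, read from left to right, is a 1,3-dipolar cycloaddition of an azomethine imine to an alkene. Partner A is `[CH2:8]=[N+:5](C)[N-:7]C(C)=O`, which bears N5, N7 and C8, and partner B is `C/[CH:9]=[CH:3]\CC#N`, which bears C3 and C9.

Start with the drawing. C8-C3 forms and N7-C9 forms, C8-N5 drops to a single bond and C3-C9 drops to a single bond. The drawn product carries a five-membered ring with its two nitrogens side by side. In partner A, N7 carries the acetyl group, N5 carries a methyl group and C8 is a bare methylene end. In partner B, C9 carries a methyl group and C3 carries the cyanomethyl group.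

From there the forecaster had only reasoning to go on. The forecaster reasoned that the acetyl group on N7 would make that end a weaker nucleophile. It reasoned that the alkene would lack a strong activating group with its cyano group held off by a methylene. The forecaster judged that frontier control would be weak and that the barrier would stay clear of the low range. It also expected the two cis substituents on the alkene to add to the barrier.

The two new bonds came next in its thinking. The forecaster reasoned that the electrophilic methylene end C8 would engage the more nucleophilic alkene carbon C3 readily. It expected the C8-C3 distance to be the shorter one at the transition state, and it expected N7-C9 to stay noticeably longer, held back by the acylated nitrogen and the methyl on C9. The forecaster judged that both distances would stay well short of bonding values. It concluded that the barrier it expected would go with a central transition state.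

The height of the climb is the place to begin with the calculation. The setting, unless another is named: electronic energy, ωB97M-V/def2-TZVP//B3LYP-D3(BJ)/def2-SVP, the gas phase, with a barrier measured from the separated molecules. Keeping the structures of the saddle point and of the minima on both sides as B3LYP-D3(BJ)/def2-SVP gave them, the barrier in electronic energy above the separated molecules in the gas phase is 6.3 kcal/mol at B3LYP-D3(BJ)/def2-SVP, 6.3 kcal/mol at B3LYP-D3(BJ)/6-31G(d), 9.1 kcal/mol at PBE0-D3(BJ)/def2-TZVP, 8.7 kcal/mol at ωB97X-D/def2-SVP and 12.3 kcal/mol at ωB97M-V/def2-TZVP. The blind forecast of 19.0 kcal/mol for the barrier in electronic energy above the separated molecules at ωB97M-V/def2-TZVP//B3LYP-D3(BJ)/def2-SVP in the gas phase came out 6.7 kcal/mol too high.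

How many stages lie between the two sides? The path has a single stage. Where does the energy go on the way to the top? The 14.3 kcal/mol of electronic energy to distort partner A, the 10.0 kcal/mol of electronic energy to distort partner B and the electronic interaction energy of -18.0 kcal/mol between them add up to the barrier of 6.3 kcal/mol in electronic energy above the separated molecules at B3LYP-D3(BJ)/def2-SVP in the gas phase. Over the full step the calculation arrives at a reaction energy of -48.9 kcal/mol in electronic energy between the separate, relaxed molecules of the two sides at ωB97M-V/def2-TZVP//B3LYP-D3(BJ)/def2-SVP in the gas phase.

What about a solvent around the molecules? Going from the gas phase to the SMD (solvation model based on density) continuum model of toluene at B3LYP-D3(BJ)/def2-SVP, in electronic energy, raises the barrier, counted from the separated molecules, by 1.6 kcal/mol. For the second medium, going from the gas phase to the SMD (solvation model based on density) continuum model of acetonitrile at B3LYP-D3(BJ)/def2-SVP, in electronic energy, raises the barrier, counted from the separated molecules, by 2.2 kcal/mol.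

Now the geometry of the top of the climb. The saddle point comes with a single imaginary frequency of 351i cm-1. Of the stretching of the two forming bonds in the imaginary mode, C8-C3 makes up 73%, and of the stretching of the two forming bonds in the imaginary mode, N7-C9 makes up 27%. By bond order is meant the Wiberg bond order in the IAO basis, by charge the IAO charge, at B3LYP-D3(BJ)/def2-SVP. The partners at that point carry a net charge of 0.01 e on partner A at the transition state and a net charge of -0.01 e on partner B at the transition state.

The finished ring is the yardstick for the lengths. The structure there has a C8-C3 distance of 1.54 Å at the product end of the path, and the optimised saddle point has a C8-C3 distance of 2.20 Å at the transition state. The forecast of 2.20 Å for C8-C3 came out exactly right, which counts as a hit. For the bond on the nitrogen side, the same two points give an N7-C9 distance of 1.48 Å at the product end of the path and an N7-C9 distance of 2.27 Å at the transition state. The forecast of 2.50 Å for N7-C9 came out 0.23 Å too long.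

Lengths alone leave open how far the bonding has moved, and bond orders speak to that. The two reacting double bonds of the starting molecules reach the transition state with a bond order of 1.40 for C8-N5 and a bond order of 1.51 for C3-C9. Among the new bonds, the bond order of C8-C3 at the transition state, 0.37, is larger than that of N7-C9, 0.29.

How far has each new bond come? C8-C3 has made 37% of its change in bond order at the transition state, and N7-C9 has made 29% of its change in bond order. The two forming bonds have made 33% of their change in bond order on average, with a synchronicity of 0.88 at the transition state. The blind forecast that the transition state would be central does not hold: the saddle point is early.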